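`[CoH:1]<-1(<-[CH2:2]=[CH:4]1CCC1=C(C)C(=O)c2ccccc2C1=O)(<-[P:6](c1ccccc1)(c1ccccc1)c1ccccc1)(<-[C-]#[O+])<-[C-:5]#[O+]`

Watch C4-H1, Co1-H1 and Co1-C4 in this cobalt complex: `[CoH:1]<-1(<-[CH2:2]=[CH:4]1CCC1=C(C)C(=O)c2ccccc2C1=O)(<-[P:6](c1ccccc1)(c1ccccc1)c1ccccc1)(<-[C-]#[O+])<-[C-:5]#[O+]>>[Co:1](<-[C-]#[O+])(<-[C-:5]#[O+])([CH2:2][CH2:4]CCC1C(=O)c2ccccc2C(C=1C)=O)<-[P:6](c1ccccc1)(c1ccccc1)c1ccccc1`. C4-H1 forms while Co1-H1 and Co1-C4 turn into an agostic contact. In kind, the step is an insertion of an alkene into a cobalt-hydrogen bond that gives the linear alkyl. An arrow marks a ligand atom that lends electrons to the metal, and neighbouring carbons with arrows are held side-on as one unit. At the start Co1 bears triphenylphosphine and two carbon monoxide ligands. H1 and the alkene C2-C4 complete the set on the metal, and C4 carries a chain ending in a methylnaphthoquinone. Both geometries and energies are those of OrbMol v2 (a neural network potential); OrbMol v2 aims to copy ωB97M-V/def2-TZVPD, and a small network trained at this level on like steps corrected both geometries and energies. All three points were computed as singlets.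

The forecaster was given the structures, the type of step, the method and a remark on the start, and no number. The forecaster read the metal as a crowded, electron-rich hydride holding a terminal alkene side-on, with the phosphine beside H1. It reasoned that the alkene had to turn about its axis to bring C4 toward H1, at the cost of some back-donation from the metal, a loss it judged already softened by the carbon monoxide ligands. It pictured the saddle point as a compact arrangement, with H1 bridging Co1 and C4 and with C2 firmly held by the metal. It expected a moderate barrier for hydride migration on a late metal, and it judged that the mobility lent to the hydride by the donating phosphine roughly cancelled against the phosphine's bulk and the crowding at C4. It set aside the tether and the quinone ring as remote, unless they touched the phosphine's rings. For the product it foresaw a vacant site partly filled by a weak contact from a carbon-hydrogen bond of the new alkyl chain, and it reasoned that the new bonds offset the lost ones, leaving the step slightly downhill. It also expected H1 to stay near the metal at the transition state, with Co1-H1 stretched only modestly and C4-H1 still long.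

Barriers count from the first minimum, as gas-phase electronic energy. The calculation gave a climb of 7.5 kcal/mol to the saddle point and an activation barrier of 6.2 kcal/mol for the way back. The path was followed from a single initial conformer. The forecast of 12.0 kcal/mol for the barrier proved 4.5 kcal/mol too high. The second minimum sits 1.3 kcal/mol above the first. On end minus start the forecaster named -3.0 kcal/mol, which is 4.3 kcal/mol too low.

Now the geometry, starting with H1. C4-H1 is 1.65 Å at the top and 1.17 Å at the finish. For C4-H1 in the transition structure the guess was 1.70 Å, 0.05 Å too long. At the outset Co1-H1 is 1.46 Å, at the top 1.50 Å, at the finish 1.73 Å. The forecast of 1.54 Å for Co1-H1 in the transition state proved 0.04 Å too long. The angle Co1-H1-C4 is 84° at the top. At the top Co1-C4 stands at 2.12 Å; it is 2.08 Å at the outset and 2.20 Å at the finish. Though it is not drawn, at the end H1 and C4 are still held by Co1, an agostic contact.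

Next, the alkene and the ligands around it. At the start the alkene lies across the line from Co1 to H1, and at the transition state it is still partly turned. C4-C2 goes from 1.39 Å at the outset to 1.41 Å at the top and to 1.50 Å at the finish. Co1-C2 is 2.05 Å at the top and 1.95 Å at the finish. At the top the angle C2-Co1-H1 comes to 86°. Co1-C5 comes to 1.77 Å at the top, against 1.80 Å at the outset and 1.74 Å at the finish. At the start P6 stands beside H1 on Co1, and at the end it still stands beside H1.

For your file, electronic energies contain no zero-point energy, while a hydrogen moves in this step. One arrangement of the ligands was computed. The remaining steps of the cycle were not computed. No other reactive group of the molecule was tested. The calculation did not choose which carbon ends on cobalt; the drawing set it.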